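Student: Where on its path does the saddle point lie in `CO[C@H]1[C@H](C#N)[C@H:7]2[CH:4]=[N:1][C@@H:5]1[N:2]=[N:8]2>>CO[C@H]1[C@H](C#N)[CH:7]=[CH:4][N:1]=[CH:5]1.[N:8]#[N:2]`, and how does that stand among steps of its kind?

Tutor: Let us begin with the bonds that have to be made and broken, named by their labels. C7-N8 breaks and N2-C5 breaks, and those are the two bonds drawn as lost; the drawing shows none formed between atoms that were apart. These two breaks release N8 and N2 from the carbon framework as one small molecule, dinitrogen, and leave C7 and C5 in a single ring. The step drawn here, read from left to right, is a retro-Diels-Alder loss of dinitrogen from the bicyclic adduct of an azine and an alkene.

Now look at the structure on the left. Its framework has C7 and C5 as the two bridgeheads, with three bridges of two atoms each running between them. One bridge is C4 and N1, joined by a double bond. Another is N8 and N2, also joined by a double bond. The third is a pair of singly bonded ring carbons, one carrying a cyano group and the other a methoxy group.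

Follow the labels with care. C7 is bonded to C4, to N8 and to the carbon with the cyano group. C5 is bonded to N1, to N2 and to the carbon with the methoxy group. Each of C7 and C5 bears one hydrogen and no substituent of its own, so the cyano group stands on the neighbour of C7 and the methoxy group on the neighbour of C5. C4 also bears one hydrogen, and N1, N2 and N8 bear none.

On the right stand two molecules. One is dinitrogen, in which N8-N2 rises to a triple bond. The other is a six-membered ring made of C7, C4, N1, C5 and the two substituted carbons, with N1 as its one nitrogen. In that ring C7-C4 rises to a double bond, C5-N1 rises to a double bond, and N1-C4 drops to a single bond. C7 and C5 are stereocentres on the left and carbons of double bonds on the right. The carbons with the cyano and methoxy groups are stereocentres on both sides, and both groups stay in place as drawn.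

Counted from the minimum at the reactant end of the path, the energies are electronic, at B3LYP-D3(BJ)/def2-SVP in the gas phase; how far a bond has come is measured by the share made of its change in Wiberg bond order from end to end of the path. The step has a barrier of 7.3 kcal/mol and a reaction energy of -32.5 kcal/mol. The saddle point has C7-N8 at 1.87 Å (bond order 0.55) and N2-C5 at 1.78 Å (bond order 0.60). 38%: so far, on the mean, the two breaking bonds have come at the saddle point; over 376 steps of the class, computed alike, the median is 39%, and the middle eight tenths run from 36% to 42%: this step lies inside that span. Up to a reaction energy of -35.3 kcal/mol, their median, these steps make up the more downhill half, with saddle points at a median of 38%; the other half at 39%: within a point of each other: in this class the two halves do not part; this step is of the less downhill half. Taken class by class, 167 classes computed alike: the classes' saddle points lie at a median of 26% in the third with the most downhill median reaction energies (-107.9 kcal/mol to -35.0 kcal/mol), 39% in the middle third, 51% in the third at the uphill end (-7.8 kcal/mol to +38.4 kcal/mol); this step's class, at -35.3 kcal/mol, belongs to the first third; for related steps textbooks know this direction, the more downhill the earlier the saddle point, as the Hammond postulate. Eight of ten or more of the steps of this step's class keep within 3 points of its median; allow for as much on a next step of the class.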